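Question: how high is the barrier of the step below, and how does that number vary with the kind of energy and with the starting point of the count?

In `[CH:1]#[N+:7][NH-:9].C/[CH:6]=[N:5]/c1ccc(Cl)cc1>>C[C@@H:6]1[NH:9][N:7]=[CH:1][N:5]1c1ccc(Cl)cc1`, C1 bears a single hydrogen and is joined to N7, which carries the positive formal charge; N9, next to it, carries the negative formal charge and a hydrogen. In the other molecule C6 bears a methyl group and a hydrogen, and N5 bears the chlorophenyl ring, with the chlorine para to N5. C1 and N9 are the two ends of a chain of three atoms, and C6 and N5 are the two atoms of the double bond. Two bonds form, C1-N5 and N9-C6, so a ring of five atoms closes. C1-N7 drops from a triple to a double bond, and N5-C6 drops to a single bond.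

The step drawn here, read from left to right, is a 1,3-dipolar cycloaddition of a nitrile imine to an imine.

How high is the climb to the saddle point? How does that number move from one kind of energy to the next? And from which zero is it counted?

Barriers are counted from the separated molecules; unless something else is named they are given in electronic energy, in the gas phase, at ωB97M-V/def2-TZVP//B3LYP-D3(BJ)/def2-SVP. For the step as drawn the calculation gives a 4.6 kcal/mol barrier in electronic energy above the separated molecules at ωB97M-V/def2-TZVP//B3LYP-D3(BJ)/def2-SVP in the gas phase.

Zero-point energy is the energy of vibration that every molecule retains in its lowest vibrational state. With this term the step has a 6.3 kcal/mol barrier in electronic energy with zero-point energy above the separated molecules at ωB97M-V/def2-TZVP//B3LYP-D3(BJ)/def2-SVP in the gas phase. The next kind of energy brings a 5.6 kcal/mol barrier in enthalpy above the separated molecules at ωB97M-V/def2-TZVP//B3LYP-D3(BJ)/def2-SVP in the gas phase. The step then shows an 18.2 kcal/mol barrier in free energy (harmonic, 1 atm) above the separated molecules at ωB97M-V/def2-TZVP//B3LYP-D3(BJ)/def2-SVP in the gas phase. Going from electronic energy to free energy (harmonic, 1 atm) at B3LYP-D3(BJ)/def2-SVP in the gas phase raises the barrier, counted from the separated molecules, by 13.6 kcal/mol. Grimme's treatment of the low modes gives an 18.6 kcal/mol barrier in free energy (low modes after Grimme, 1 atm) above the separated molecules at ωB97M-V/def2-TZVP//B3LYP-D3(BJ)/def2-SVP in the gas phase. A change of standard state brings a 16.3 kcal/mol barrier in free energy (harmonic, 1 M) above the separated molecules at ωB97M-V/def2-TZVP//B3LYP-D3(BJ)/def2-SVP in the gas phase, and with the low modes treated after Grimme it brings a 16.7 kcal/mol barrier in free energy (low modes after Grimme, 1 M) above the separated molecules at ωB97M-V/def2-TZVP//B3LYP-D3(BJ)/def2-SVP in the gas phase.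

From where is the barrier counted? The two partners also form a complex, a minimum at the reactant end of the path, and this minimum is a second zero. From it the calculation gives an 11.1 kcal/mol barrier in electronic energy above the complex of the two partners at ωB97M-V/def2-TZVP//B3LYP-D3(BJ)/def2-SVP in the gas phase. The free-energy count from the same minimum comes to a 14.5 kcal/mol barrier in free energy (harmonic, 1 atm) above the complex of the two partners at ωB97M-V/def2-TZVP//B3LYP-D3(BJ)/def2-SVP in the gas phase. Counted from the complex of the two partners the barrier in electronic energy at B3LYP-D3(BJ)/def2-SVP in the gas phase is 8.0 kcal/mol higher than counted from the separated molecules. Keep basis-set superposition in mind: with a double-zeta basis, partners that sit close use each other's basis functions, so the complex and the saddle point both come out a few kcal/mol too low relative to the separated molecules.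

The step ends at `C[C@@H]1NN=CN1c1ccc(Cl)cc1`. This step has a reaction energy of -54.5 kcal/mol in electronic energy between the minima at the two ends of the path at ωB97M-V/def2-TZVP//B3LYP-D3(BJ)/def2-SVP in the gas phase. The path shows a reaction energy of -48.9 kcal/mol in electronic energy between the minima at the two ends of the path at B3LYP-D3(BJ)/def2-SVP in the gas phase.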